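Look at what sits on the reacting atoms in `O=c1o[cH:5][cH:2][cH:4][cH:6]1.CC[C:1](C(=O)OC)=[CH2:9]>>CC[C@@:1]1(C(=O)OC)[C@H:5]2OC(=O)[C@H:6]([CH:4]=[CH:2]2)[CH2:9]1`. In the ring, C5 is bonded to the ring oxygen, and C6 stands next to the ring carbonyl group. Between these two ends lie C2 and C4. On the other partner, C9 is a bare methylene end, while C1 carries an ethyl group and the methyl ester group.

The step drawn here, read from left to right, is a Diels-Alder reaction of a 2-pyrone with an alkene.

You can read the bond changes off the drawing. Two bonds form, C6-C9 and C5-C1. C4-C2 rises to a double bond, and C9-C1, C5-C2 and C4-C6 drop to single bonds.

What should a forecaster make of all this? From these structures the forecaster reasoned that no intermediate would be plausible. It expected one cyclic transition state, so the path should run in one stage. The forecaster judged that C9 would be open and easy for C6 to reach. It expected C5 to have the harder task at C1, since C1 would become quaternary. The forecaster concluded that C6-C9 would change before C5-C1. The forecaster reasoned that the ring would be a rather unreactive diene. It thought the alkene would add to the cost, with two groups at one end. The forecaster expected the transition state to lie midway in bond formation, neither reactant-like nor product-like.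

Now you follow the path itself. The transition state on this path is s-cis: the non-reacting carbonyl group on C1 has its oxygen on the same side of its bond to C1 as the double bond C9-C1. Note that barriers are counted from the complex of the two partners; unless something else is named they are given in electronic energy, in the gas phase, at B3LYP-D3(BJ)/def2-SVP. Note also that by bond order is meant the Wiberg bond order in the IAO basis, by charge the IAO charge.

Look at C6-C9 and C5-C1: 26% into the stretch of the path in which the bonds change, the electronic energy at B3LYP-D3(BJ)/def2-SVP in the gas phase stands at 15.4 kcal/mol above the complex of the two partners; C6-C9 is 2.36 Å long (bond order 0.17), C5-C1 is 2.53 Å long (0.11).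

Where does the transition state lie? The transition state comes at 49% of the stretch of the path in which the bonds change. The blind forecast that the transition state would be central holds: the two forming bonds have made 41% of their change in bond order at the transition state, on average: by that measure (under 40% early, over 60% late) it is central; where it lies on the way, in per cent of the stretch, is another measure.

How high is the climb? The calculation gives a barrier of 23.0 kcal/mol in electronic energy above the complex of the two partners at ωB97M-V/def2-TZVP//B3LYP-D3(BJ)/def2-SVP in the gas phase. The path's own energies give a barrier of 20.7 kcal/mol in electronic energy above the complex of the two partners at B3LYP-D3(BJ)/def2-SVP in the gas phase. On this height, the blind forecast of 24.0 kcal/mol for the barrier in electronic energy above the complex of the two partners at B3LYP-D3(BJ)/def2-SVP in the gas phase came out 3.3 kcal/mol too high.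

Do the two new bonds change together or one after the other? C6-C9 reaches half of its change at 51% of the stretch of the path in which the bonds change, and C5-C1 reaches half of its change at 60% of that stretch. The blind forecast that C6-C9 would change before C5-C1 along the path has the numbers leaning its way: they put C6-C9 ahead, though not by enough on every measure for a firm call.

As for the profile as a whole, the forecast that the path would run in one stage holds: the path has a single stage.

Back to C6-C9 and C5-C1 once more: 73% into the stretch of the path in which the bonds change, the electronic energy at B3LYP-D3(BJ)/def2-SVP in the gas phase stands at 11.1 kcal/mol above the complex of the two partners; C6-C9 is 1.80 Å long (bond order 0.79), C5-C1 is 2.04 Å long (0.63).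

At 73% of that stretch the path is not yet at its end: the energy there lies 27.3 kcal/mol above the minimum at the product end of the path. The step as a whole has a -16.2 kcal/mol reaction energy in electronic energy between the minima at the two ends of the path at B3LYP-D3(BJ)/def2-SVP in the gas phase. This step's reaction energy is better taken from ωB97M-V/def2-TZVP, which on the same geometries gives -23.9 kcal/mol.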